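In `O=[S@:8](c1ccccc1F)[O:3][CH2:1][CH:4]=[CH2:2]>>O=[S@@:8](c1ccccc1F)([CH2:2][CH:4]=[CH2:1])=[O:3]`, the reacting sulfur S8 of the left-hand molecule carries an aryl ring with a fluorine on the carbon next to the one bound to sulfur, an unlabelled oxygen drawn with a double bond, and O3 drawn with a single bond. As drawn, from left to right, this step is a [2,3] rearrangement of an allyl sulfinate to an allyl sulfone. In the reactant `[CH2:2]=[CH:4][CH2:1][O:3][S@:8](=O)c1ccccc1F`, O3 is joined to the methylene carbon C1 and C1 to C4, and C4, which carries one hydrogen, is doubly bonded to the methylene end C2. The product `[CH2:1]=[CH:4][CH2:2][S:8](=O)(=[O:3])c1ccccc1F` has four groups on S8: the aryl ring, two doubly bonded oxygens, one of them O3, and the methylene carbon C2. The new bond C2-S8 forms, and C1-O3 breaks. C4-C1 rises to a double bond, C2-C4 drops to a single bond, and O3-S8 rises to a double bond. At the saddle point, S8, O3, C1, C4 and C2 form a ring of five atoms. Every barrier here is an electronic energy at B3LYP-D3(BJ)/def2-SVP; each barrier stands above the reactant at its lowest located minimum; a solvent model enters by single points alone, on the geometries optimised in the gas phase. The barrier of this step is 36.4 kcal/mol in the gas phase, 34.8 kcal/mol in a conductor-like polarizable continuum model of toluene; that makes a shift of -1.6 kcal/mol. Among the steps counted for the class, 96 in all, the shifts centre on a median of -1.7 kcal/mol, with eight of ten inside -2.4 kcal/mol to -1.4 kcal/mol; this step, itself counted, lies within that span. When a further step of the class is taken up, take 1.7 kcal/mol off its barrier in the gas phase to estimate the one in the conductor-like model of toluene, the margin being 0.7 kcal/mol, the farthest that the span runs from its median; the margin is as wide as the shift scatters in the class and says nothing of a model's accuracy. For the step at hand, 36.4 kcal/mol less 1.7 kcal/mol gives 34.7 kcal/mol; in the conductor-like model of toluene the calculation finds 34.8 kcal/mol; the two lie 0.1 kcal/mol apart, inside the margin; without the 1.7 kcal/mol of the rule the gap is 1.6 kcal/mol.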